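`CO[C:7]1=[CH:8][C@H:5](c2ccccc2)[S:6](=O)(=O)[CH2:1]1>>CO[C:7](/[CH:8]=[CH:5]/c1ccccc1)=[CH2:1].O=[S:6]=O`

`COC[C:7]1=[CH:8][C@H:5](c2ccccc2)[S:6](=O)(=O)[CH2:1]1>>COC[C:7](/[CH:8]=[CH:5]/c1ccccc1)=[CH2:1].O=[S:6]=O`

The two reactions shown share their class: either one, taken from left to right as drawn, is a cheletropic loss of sulfur dioxide from a 3-sulfolene to a diene.

The methoxy member and the methoxymethyl member share one ring skeleton and one set of bond changes, and a synthetic chemist can read both off a single drawing. On the left-hand side of each stands one molecule, a five-membered ring of four carbons and one sulfur, with two oxygens on the sulfur and a phenyl group on one ring carbon. By labels, the ring runs C1, S6, C5, C8, C7 and back to C1; C5 carries the phenyl group, and C7 and C8 are joined by the ring's double bond. On the right-hand side stand two separate molecules, an open-chain diene and sulfur dioxide. S6 and its two oxygens make up the sulfur dioxide. The C5-S6 and C1-S6 bonds break. C5-C8 rises to a double bond, C7-C1 rises to a double bond, and C8-C7 drops to a single bond. The diene chain reads C1, C7, C8, C5, with C1 as a methylene end and the phenyl group on C5.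

The one change between the members is the group on C7. In the methoxy member, an oxygen bearing a methyl group is bonded directly to C7; in the methoxymethyl member, a methylene carbon stands between C7 and that oxygen. On both sides of each reaction the group sits on C7, an atom whose bonds change: in the ring on the left-hand side, and at an inner position of the diene on the right-hand side.

A reaction energy is, for both members, the difference between the separate, relaxed molecules of the two sides, left-hand side subtracted from right-hand side; reactants and products keep their gas-phase structures, and the solvent model is applied to these in a single-point calculation; two reaction energies within 1.0 kcal/mol of each other are too close to call; otherwise the more negative one is named as the lower; the level B3LYP-D3(BJ)/def2-SVP and electronic energy are common to the four reaction energies.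

For the reaction energy in the gas phase the calculation returns 4.4 kcal/mol for the methoxy member and 7.2 kcal/mol for the methoxymethyl member; the methoxy member's reaction energy is the lower of the two, by 2.8 kcal/mol.

The reaction energies in a conductor-like polarizable continuum model of acetonitrile are 7.0 kcal/mol (the methoxy member) and 10.0 kcal/mol (the methoxymethyl member): a difference of 3.0 kcal/mol, and the methoxy member lies lower.

On paper, the methoxymethyl member's reaction forwards and the methoxy member's backwards add up to an exchange, whose energy is the methoxymethyl member's reaction energy less the methoxy member's.

The shifts from the gas phase to the conductor-like model of acetonitrile are +2.6 kcal/mol (the methoxy member) and +2.8 kcal/mol (the methoxymethyl member); the difference was +2.8 kcal/mol and becomes +3.0 kcal/mol: a change of 0.2 kcal/mol.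

For 365 pairs from 285 reactions of the class, a reaction energy shifts by 3.2 kcal/mol in the median, a difference by 0.5 kcal/mol (sizes only); eight in ten differences change by 0.9 kcal/mol at most; for the 269 pairs that can be ranked in the gas phase, the ranking in the conductor-like model of acetonitrile is the same in 258, reversed in none and too close to call in 11; that count includes this pair.

Looking ahead to the next pair of this class, carry the difference in the gas phase over unchanged; eight times out of ten the difference in the conductor-like model of acetonitrile lies within 0.9 kcal/mol of that; the lower member stays the lower in 258 of 269 pairs that can be ranked; single reaction energies are shifted at least twice as much, 3.2 kcal/mol against 0.5 kcal/mol in the median; agreement between the two settings is counted; the accuracy of the continuum model is a separate matter.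

In this pair the difference changes by 0.2 kcal/mol, within the rule's 0.9 kcal/mol; the ranking is the same both times: the methoxy member lies lower in the gas phase and in the conductor-like model of acetonitrile.

How often such an estimate holds was counted on some computed cases of the class; for further cases it may hold less often.

With the geometries unchanged, a better level, ωB97M-V/def2-TZVP, gives gas-phase reaction energies of +14.2 kcal/mol for the methoxy member and +16.2 kcal/mol for the methoxymethyl member.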